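The path starts at the reactant end, with every bond as drawn on the left of this reaction: `C/[CH:4]=[N+:8](/C)[O-:7].FC(F)[C:6](C1CC1)=[O:2]>>C[C@@H:4]1[N:8](C)[O:7][C@:6](C(F)F)(C2CC2)[O:2]1`. I read it the way I read any scheme, one partner at a time. In the left-hand molecule, C4 carries a methyl group and one hydrogen and is double-bonded to N8. N8 carries another methyl group and a positive charge. O7 is bonded to N8 and carries a negative charge. In the right-hand molecule, C6 is double-bonded to O2 and carries a difluoromethyl group and a cyclopropyl ring. The step drawn here, read from left to right, is a 1,3-dipolar cycloaddition of a nitrone to a carbonyl group.

Two bonds form: C4-O2 and O7-C6. So the carbonyl oxygen O2 ends up on C4, and O7 ends up on C6. In the drawn product, C4-N8 drops to a single bond and O2-C6 drops to a single bond. N8 and O7 carry no formal charge there. The product as drawn has a new five-membered ring, made of one nitrogen, two oxygens and two carbons. Read around the ring, the atoms run C4, N8, O7, C6, O2, and back to C4. The nitrogen-oxygen link of the left-hand molecule ends up inside the ring. The cyclopropyl ring and the difluoromethyl group stay on C6. The transition state on this path is endo.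

The energies and the distances along the way have to come from the calculation. The setting, unless another is named: electronic energy, B3LYP-D3(BJ)/def2-SVP, the gas phase, with a barrier measured from the complex of the two partners. By bond order is meant the Wiberg bond order in the IAO basis.

Start with the atoms that have to meet, C4 with O2 and O7 with C6. At 25% of the stretch of the path in which the bonds change, the electronic energy at B3LYP-D3(BJ)/def2-SVP in the gas phase is 6.3 kcal/mol above the complex of the two partners, with C4-O2 at 2.54 Å (bond order 0.05), O7-C6 at 2.19 Å (0.17). The path has a single stage.

Where does the transition state lie? 66% of the stretch of the path in which the bonds change lies before the transition state. And how far have the bond changes come there? Judged by how far the bond changes have come at the transition state, 47% on average (under 40% early, over 60% late), the transition state is central; the per cent of the stretch says where it lies on the way, which is another measure. How high is that transition state? The climb comes to a barrier of 16.3 kcal/mol at B3LYP-D3(BJ)/def2-SVP in the gas phase, in electronic energy, above the complex of the two partners. Beside it stands a barrier of 15.1 kcal/mol at ωB97M-V/def2-TZVP//B3LYP-D3(BJ)/def2-SVP in the gas phase, in electronic energy, above the complex of the two partners.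

Now look at C4 and O2 once more, and at O7 and C6. At 100% of the stretch of the path in which the bonds change, the electronic energy at B3LYP-D3(BJ)/def2-SVP in the gas phase is 0.2 kcal/mol below the complex of the two partners, with C4-O2 at 1.50 Å (bond order 0.86), O7-C6 at 1.48 Å (0.88). From the point at 100% of that stretch the energy has 3.6 kcal/mol yet to fall to the minimum at the product end of the path. The calculation gives a -3.8 kcal/mol reaction energy at B3LYP-D3(BJ)/def2-SVP in the gas phase, in electronic energy, between the minima at the two ends of the path.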